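`CC(=O)O[C@:1]1(C)[CH2:7][CH:6]=[N:9]1>>CC(=O)O/[C:1](C)=[N:9]/[CH:6]=[CH2:7]`

`C[C@@:1]1(c2ccncc2)[CH2:7][CH:6]=[N:9]1>>C/[C:1](c1ccncc1)=[N:9]\[CH:6]=[CH2:7]`

The pair shown is made of two reactions of a single class: from left to right as drawn, a four-electron ring opening of a 1-azetine each time.

One swap separates the two: the acetoxy member has an acetoxy group on C1, the 4-pyridyl member a 4-pyridyl group on C1. Left-hand side, both members: a four-membered ring of C1, C7, C6 and N9, with C6 and N9 joined by a double bond, C7 a ring methylene, and C1 a saturated ring carbon bearing a methyl group plus the varied group. Right-hand side, both members: an open chain running C1, N9, C6, C7, with C7 now a terminal methylene. Bond changes, told once for both: C7-C1 breaks, and no new pair of atoms gets bonded. N9-C1 rises to a double bond. C7-C6 rises to a double bond. C6-N9 drops to a single bond. Where the varied group sits: directly on C1 on both sides, and C1 is an atom whose bonds change. The acetoxy group is attached to C1 through its ester oxygen, the 4-pyridyl group through the ring carbon opposite the pyridine nitrogen.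

Lower means more negative or less positive, and a lower member is named only where the two differ by more than 1.0 kcal/mol; what is compared throughout is the reaction energy at B3LYP-D3(BJ)/def2-SVP in the gas phase; right-hand side less left-hand side, taken between the reactant and the product, each at its lowest located minimum: that is either member's reaction energy; structures are not part of the comparison: reactants and products are those of B3LYP-D3(BJ)/def2-SVP, and so are the harmonic frequencies; each free energy is that of ideal gases at 1 atm and 298.15 K. The acetoxy member's reaction energy in electronic energy amounts to -10.4 kcal/mol, the 4-pyridyl member's to -11.7 kcal/mol: a difference of 1.3 kcal/mol, and the 4-pyridyl member lies lower. The acetoxy member has a reaction energy of -13.3 kcal/mol in free energy, the 4-pyridyl member one of -13.5 kcal/mol: a difference of 0.2 kcal/mol, too close to call. The difference, the 4-pyridyl member's reaction energy less the acetoxy member's, is itself a reaction energy: that of a formal exchange, the 4-pyridyl member's reaction run forwards and the acetoxy member's run backwards. On going from electronic energy to free energy the reaction energy of the acetoxy member shifts by -2.9 kcal/mol, the one of the 4-pyridyl member by -1.8 kcal/mol; the difference was -1.3 kcal/mol and becomes -0.2 kcal/mol: a change of 1.1 kcal/mol. The count for this class covers 313 pairs built from 264 reactions: 0.4 kcal/mol is the median size of a difference's change, 1.5 kcal/mol that of a reaction energy's shift; in eight pairs out of ten the change is 1.0 kcal/mol or less; of 232 pairs with a lower member in electronic energy, that member is still the lower in free energy in 198, the other one in none, and the call is too close in 34; this pair was itself counted. If the pair is a new one of this class, the difference in electronic energy serves as the estimate in free energy, to within 1.0 kcal/mol eight times out of ten; of the 232 ranked pairs the ranking survives in 198; single reaction energies are shifted at least twice as much, 1.5 kcal/mol against 0.4 kcal/mol in the median; the 1.0 kcal/mol reflects how the differences scatter, not how accurate the harmonic treatment is. Held against that rule, this pair's difference changes by 1.1 kcal/mol, outside the rule's 1.0 kcal/mol; and a ranking is possible in electronic energy (the 4-pyridyl member lower) but not in free energy.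

How often such an estimate holds was counted on some computed cases of the class; for further cases it may hold less often.

The electronic reaction energies are better taken from ωB97M-V/def2-TZVP, which on the same geometries gives -4.7 kcal/mol for the acetoxy member and -4.7 kcal/mol for the 4-pyridyl member. By those values the two reaction energies are too close to rank. In free energy, by the same corrections as above, they become -7.6 kcal/mol for the acetoxy member and -6.5 kcal/mol for the 4-pyridyl member, so there the acetoxy member has the lower reaction energy.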